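I begin where the forecaster began, with the drawing: `O=c1[nH]c2ccccc2[c:4]([O-:5])c(c1=O)N=O.[CH2:3]([Br:9])c1ccc(F)cc1>>[O:5]([c:4]1c(N=O)c(c([nH]c2c1cccc2)=O)=O)[CH2:3]c1ccc(cc1)F.[Br-:9]`. The forecaster thought at once that O5 was a poor nucleophile.

I check the drawing myself. O5 carries the formal negative charge and is bonded to C4. The substrate holds a seven-membered ring fused to a benzene ring. The nitroso group stands on the ring carbon next to C4. C3 is the methylene carbon of the fluorobenzyl bromide and carries Br9. A fluorine stands para to that methylene group. As drawn, O5-C3 forms and C3-Br9 breaks.

Now the forecaster's barrier. It reasoned, in part mistakenly, that the charge on O5 was spread into the nitroso group, the two ring carbonyl groups and the fused benzene ring; of these, only the nitroso group and the ketone carbonyl share the charge by resonance. The forecaster concluded that this anion would gain little driving force. The attack should also cost some of the anion's delocalization energy. The benzylic carbon should help by letting its ring stabilize the transition state. The forecaster expected the saddle point to lie above the separated partners. It assumed that joining two species into one would add a free energy cost on top.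

Now the forecaster's lengths. It reasoned that a weak nucleophile and a step not strongly downhill should give a balanced or slightly late transition state. It expected the benzylic geometry to stretch both partial bonds. The forecaster pictured C3-Br9 as clearly elongated and O5-C3 as well beyond a finished single bond.

I commit to that and turn to the calculation.

The drawing shows an SN2 attack on an alkyl halide by an aryloxide.

The energies and structures stem from a neural network potential, OrbMol v2.

Gas-phase free energy (1 atm, 298 K, low modes treated after Grimme) is meant, counted from the separate molecules, save where noted.

I take the height. This step carries a 22.0 kcal/mol barrier. The blind guess of 20.5 kcal/mol for the barrier was 1.5 kcal/mol too low. A single starting conformer lies behind the barrier.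

I note a reaction energy of 21.9 kcal/mol, between the isolated, relaxed molecules of the two sides.

Next comes the geometry of the saddle point. I write down an angle O5-C3-Br9 of 165° in the transition structure.

The charges and the Wiberg bond orders come from GFN2-xTB.

I set three bonds side by side: an O5-C3 bond order of 0.43 at the saddle point, a C3-Br9 bond order of 0.33 and a C4-O5 bond order of 1.37.

Then the charge. The substrate has given up charge at the transition state, and the fluorobenzyl bromide has taken up charge at the transition state.

I go on to the lengths, one bond at a time. For the new bond I set down O5-C3 at 1.47 Å at the end of the path and O5-C3 at 1.86 Å at the transition state. The guess of 2.00 Å for O5-C3 lay 0.14 Å too long.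

The bond that breaks gets the same treatment. I set down C3-Br9 at 1.98 Å at the reactant end and C3-Br9 at 2.69 Å at the saddle point. The forecast of 2.42 Å for C3-Br9 turned out 0.27 Å too short. The potential aims to copy ωB97M-V with def2-TZVPD.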